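Which bonds have to be made and which broken to get from the left side to the right side of `C/[N:2]=[C:5](\C)[CH:8]([NH2:4])[CH2:3]C>>[H]/[N:4]=[CH:8]/[C:5](C)([NH:2]C)[CH2:3]C`?

Two bonds have to be made, C3-C5 and N2-H4, and two have to be broken, C8-C3 and N4-H4. Its class: steps of two public data sets, computed anew, in which bonds between the same elements form, break and change their order in the same pattern. Let us read the left side slowly. The reactant is an open-chain alpha-amino imine. C5 is the imine carbon: it is double-bonded to N2, carries a methyl group, and has C8 as its other neighbour. N2 carries a methyl group of its own. C8 bears one hydrogen and is bonded to C5, to the amino nitrogen N4 and to C3. C3 is the methylene end of an ethyl group. N4 carries two hydrogens, and H4 is one of them. Read along the chain, N2, C5, C8 and N4 stand in a row, with C3 attached to C8.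

Now the changes, all in the same step. C8-C3 breaks and C3-C5 forms, so the ethyl group passes from C8 to C5 with its own methyl untouched. N4-H4 breaks and N2-H4 forms, so H4 passes from N4 to N2. C8-N4 rises to a double bond, and C5-N2 drops to a single bond. C5 and C8 are bonded to each other on both sides. At the saddle point the reacting atoms form a ring of six atoms. The product is again an alpha-amino imine: C8 now bears the double bond to N4, N4 keeps one hydrogen, and C5 bears the ethyl group and the methylamino nitrogen N2.

Geometries from B3LYP-D3(BJ)/def2-SVP; on them electronic energies in the gas phase, barriers from the minimum at the reactant end of the path. -0.8 kcal/mol: by so much this step's barrier moves from B3LYP/def2-SVP, 55.5 kcal/mol, to B3LYP-D3(BJ)/def2-SVP, 54.7 kcal/mol. Eight of ten of the 42 steps of its class computed alike show a move between -2.1 kcal/mol and +0.1 kcal/mol, with a median of -0.8 kcal/mol: this step lies inside that span. In eight of ten or more of these steps the class's median, added to the barrier at B3LYP/def2-SVP, gave the barrier at B3LYP-D3(BJ)/def2-SVP to within 1.3 kcal/mol: on a next step of the class computed alike allow for that much. For this step the sum is 54.7 kcal/mol and the barrier at B3LYP-D3(BJ)/def2-SVP 54.7 kcal/mol: 0.0 kcal/mol apart, within the allowance; taken as it is, the barrier at B3LYP/def2-SVP misses that at B3LYP-D3(BJ)/def2-SVP by 0.8 kcal/mol; this step is one of the 42 steps counted.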